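Take the reaction as drawn, and you can read off which groups sit on or next to its reacting atoms: `O=C1CC[N+:7](=[CH2:3])[N-:9]1.CCOC(=O)[C:1]#[CH:6]>>CCOC(=O)[C:1]1=[CH:6][CH2:3][N:7]2CCC(=O)[N:9]21`. As drawn, from left to right, this step is a 1,3-dipolar cycloaddition of an azomethine imine to an alkyne. On the left, the azomethine imine is built on a five-membered ring of three carbons and two nitrogens. What do you find at its reacting ends? C3 is a methylene end with two hydrogens, joined by a double bond to N7, and N7 carries the formal positive charge. N9 carries the formal negative charge, and its neighbours are N7 and the ring's carbonyl carbon. And the alkyne? C1 carries the ethyl ester group, and C6 carries one hydrogen. Now look at the right-hand side, where you have a bicycle of two five-membered rings sharing the nitrogen-nitrogen bond. Which bonds are new? C3-C6 forms, and N9-C1 forms. What is gone? No bond is lost outright: C3-N7 drops to a single bond, and C6-C1 drops to a double bond. The new ring runs through C1, C6, C3, N7 and N9, and you will see that neither nitrogen has a formal charge any more.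

The comparison is of electronic energies in the gas phase; the two levels differ in how the energy is computed, not in the structures: the geometries are those of B3LYP-D3(BJ)/def2-SVP; reaction energies are differences between the separate, relaxed molecules of the two sides. At M06-2X/def2-TZVP this step's reaction energy is -57.8 kcal/mol; at ωB97M-V/def2-TZVP it is -61.4 kcal/mol: the reaction energy shifts by -3.6 kcal/mol. Among the 137 steps counted for this class, the shift has its median at -3.2 kcal/mol; -4.0 kcal/mol to -2.5 kcal/mol holds eight of ten; this step, one of those counted, lies inside that span. For a further step of this class, the reaction energy at ωB97M-V/def2-TZVP is estimated as the one at M06-2X/def2-TZVP less 3.2 kcal/mol, usually to within 0.8 kcal/mol (how far that span reaches from its median); the margin is on the shift between the two levels alone, not on how accurate either level is. For this step the rule yields -57.8 kcal/mol less 3.2 kcal/mol, that is -61.0 kcal/mol; the calculation at ωB97M-V/def2-TZVP has -61.4 kcal/mol; the difference, 0.4 kcal/mol, is inside the margin.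

How often such an estimate holds was counted on some computed cases of the class; for further cases it may hold less often.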